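Notes to self on the shift in `C=[C:2](C)[O:7][NH:6]C`. The ring in which everything happens has three atoms: C2, O7 and N6. In the reactant, drawn with labels as `C=[C:2](C)[O:7][NH:6]C`, C2 is the inner carbon of the alkene and also carries a methyl group. It is bonded to O7, O7 is bonded to N6, and N6 carries a hydrogen and a methyl group. In the product `C=[C:2](C)[N@@H+:6](C)[O-:7]` the same carbon sits on nitrogen. N6 now has four substituents and a formal positive charge, and O7 hangs on N6 alone with a formal negative charge. The bookkeeping is short. N6-C2 forms. C2-O7 breaks. The link between O7 and N6 is drawn single on both sides, so C2 simply moves from one end of it to the other, and the three atoms close a triangle on the way.

Questions to carry along the path. How long is each of the two changing bonds near the start of the stretch, and what does the energy stand at there? Where in that stretch does the transition state lie? Which of the two changes has come further at the top? How high is the top? And what is left of the old bond close to the product end?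

Two conventions to fix once. On energies, barriers are counted from the minimum at the reactant end of the path; unless something else is named they are given in electronic energy, in the gas phase, at B3LYP-D3(BJ)/def2-SVP. On bonding, by bond order is meant the Wiberg bond order in the IAO basis, by charge the IAO charge.

Start at the reactant end and look at the gap between N6 and C2 next to the bond from C2 to O7. The calculation gives the following: 1% into the stretch of the path in which the bonds change, the electronic energy at B3LYP-D3(BJ)/def2-SVP in the gas phase stands at 13.2 kcal/mol above the minimum at the reactant end of the path; N6-C2 is 2.07 Å long (bond order 0.04), C2-O7 is 1.40 Å long (0.96).

Next thing to look at is how the changes are spread over the path. The calculation finds that along the path the bonds change in one stage. For the new bond, N6-C2 is half changed at 53% of the stretch of the path in which the bonds change; for the old one, C2-O7 is half changed at 65% of that stretch.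

Now the top of the path. In the calculation the transition state comes at 67% of that stretch, and judged by how far the bond changes have come, the transition state is late. As for the two bonds in the triangle there, N6-C2 is further along than C2-O7 at the transition state.

How high is it? The calculation gives a barrier of 55.1 kcal/mol in electronic energy above the minimum at the reactant end of the path at B3LYP-D3(BJ)/def2-SVP in the gas phase. The single point on the same geometry gives a barrier of 52.5 kcal/mol in electronic energy above the minimum at the reactant end of the path at ωB97M-V/def2-TZVP//B3LYP-D3(BJ)/def2-SVP in the gas phase.

Past the top, look once more at the same two distances, now with C2 close to its place on nitrogen and O7 moving off. According to the calculation, 95% into the stretch of the path in which the bonds change, the electronic energy at B3LYP-D3(BJ)/def2-SVP in the gas phase stands at 43.0 kcal/mol above the minimum at the reactant end of the path; N6-C2 is 1.47 Å long (bond order 0.90), C2-O7 is 1.91 Å long (0.19).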